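A: On seeing `[CH2:5]=[CH:3]/[CH:6]=[CH:2]\[C@@H:9](C)CC` go to `[CH3:5]/[CH:3]=[CH:6]\[CH:2]=[C:9](/C)CC`, the forecaster thought of a hydrogen shift across the diene. It pictured H9 passing from C9 to the terminal carbon C5 through a cyclic array.

B: Let me read the drawing before we go on. C9 bears a methyl group, an ethyl group, H9 and C2. The chain then runs C2, C6, C3, C5.

A: Yes. H9-C9 breaks and H9-C5 forms. C9-C2 rises to a double bond, and so does C6-C3. C2-C6 drops to a single bond, and so does C3-C5.

B: How did the forecaster get from there to a barrier?

A: The forecaster reasoned that the breaking bond to hydrogen is a tertiary one, and it thought that such a bond should stretch more readily than a primary one. It therefore expected a barrier somewhat below that of the unsubstituted parent diene.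

B: And the look of the saddle point?

A: The forecaster argued that hydrogen shifts of this kind should have rather symmetric, fixed geometries. It expected an energy release to pull the saddle point toward the reactant side, but it judged that the pull would be small. The transition state was guessed to be central. The bond to C9 was expected to stay shorter than the bond to C5, with the hydrogen shared between the two ends.

B: Then geometry is the place to start. Where does H9 stand before anything moves?

A: The optimised reactant has H9-C9 at 1.10 Å at the reactant end of the path. The saddle point itself carries a single imaginary frequency of 1539i cm-1.

B: And the breaking bond there?

A: At the top of the path the calculation places H9-C9 at 1.44 Å at the transition state. For this distance, the forecast of 1.40 Å for H9-C9 came out 0.04 Å too short, which counts as a hit.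

B: Now the new bond.

A: The same structure shows H9-C5 at 1.43 Å. The forecast of 1.47 Å for H9-C5 came out 0.04 Å too long, which counts as a hit.

B: Lengths are one measure. What do the bond orders say about how far each bond has come?

A: A word on definitions: the bond orders are of Wiberg's kind, in the IAO basis and the charges are IAO charges, at B3LYP-D3(BJ)/def2-SVP. With these, H9-C9 has covered 52% of the way to its product bond order at the transition state, and H9-C5 has covered 49% of the way to its product bond order.

B: What about the carbon chain?

A: On the side of C9 the chain has C9-C2 with a bond order of 1.32 and C2-C6 with a bond order of 1.48. On the side of C5 it has C6-C3 with a bond order of 1.44 and C3-C5 with a bond order of 1.39. The whole set of changes yields a synchronicity of 0.97 at the transition state.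

B: Does H9 take on charge while it is in transit?

A: The hydrogen carries 0.12 e on H9 at the reactant end of the path and 0.12 e on H9 at the transition state.

B: So where on the path does the saddle point lie?

A: As to its position, the blind forecast that the transition state would be central holds: this is a central transition state.

B: That leaves the energies. What is the convention?

A: Here it is: unless something else is named, an energy here is an electronic energy at ωB97M-V/def2-TZVP on geometries from B3LYP-D3(BJ)/def2-SVP in the gas phase, and a barrier is counted from the reactant at its lowest located minimum. The step as a whole has a reaction energy of -2.9 kcal/mol in electronic energy between the separate, relaxed molecules of the two sides at ωB97M-V/def2-TZVP//B3LYP-D3(BJ)/def2-SVP in the gas phase.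

B: Does a surrounding medium touch the barrier?

A: In the continuum treatment, going from the gas phase to the SMD (solvation model based on density) continuum model of acetonitrile at B3LYP-D3(BJ)/def2-SVP, in electronic energy, moves the barrier, counted from the reactant at its lowest located minimum, by 0.0 kcal/mol, which counts as about the same.

B: And the height itself, at the level on which the barrier was asked for?

A: The climb from the reactant is a barrier in electronic energy above the reactant at its lowest located minimum at ωB97M-V/def2-TZVP//B3LYP-D3(BJ)/def2-SVP in the gas phase that comes to 40.3 kcal/mol. The blind forecast of 33.0 kcal/mol for the barrier in electronic energy above the reactant at its lowest located minimum at ωB97M-V/def2-TZVP//B3LYP-D3(BJ)/def2-SVP in the gas phase came out 7.3 kcal/mol too low.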